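I start with what the forecaster could see, and what stayed hidden. It had the two drawn structures, the list of bonds that change, and the method. It had no number from the calculation.

I look at the same structures. The reactant is `C=C(C)/[C:1](N)=[N:7]\[C:6](=O)[NH2:2]`. The product is `C=C(C)[C:1](N)([N:7]=[C:6]=O)[NH2:2]`. N2 is an amino nitrogen and it sits on the carbonyl carbon C6. C6 is joined to N7, and N7 is double-bonded to C1. C1 also carries an amino group of its own and the isopropenyl group. In the product N2 sits on C1. That means C1-N2 forms and C6-N2 breaks. C1-N7 drops to a single bond. C6-N7 rises to a double bond. The reacting atoms are C1, N7, C6 and N2, and they make a ring of four atoms at the transition state.

Now the forecaster's line of thought. The forecaster pictured the amino group sliding from one end of a three-atom unit to the other. It reasoned that the migrating nitrogen would have to bridge both carbons at once inside that small ring. The forecaster argued that the lone pair of the migrating nitrogen could not align with both carbons, so the barrier should be large. The forecaster thought that the groups on C1 would give little help, since their conjugation with the starting amidine should vanish once the carbon is saturated. It reasoned that the product should be the poorer of the two in energy, so the transition state should be late. The forecaster inferred that the forming bond should already be fairly short there. The breaking bond was expected to be stretched to a like or slightly greater length.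

I commit to the geometry as my opening question. How long is the new bond at the saddle point? The optimised structure has a C1-N2 distance of 1.80 Å at the transition state. On this length, the forecast of 1.80 Å for C1-N2 came out exactly right, which counts as a hit. For scale, the same pair of atoms ends with a C1-N2 distance of 1.46 Å at the product end of the path.

Next the bond that goes. It starts from a C6-N2 distance of 1.37 Å at the reactant end of the path. At the saddle point I find a C6-N2 distance of 1.59 Å at the transition state. The forecast of 1.85 Å for C6-N2 came out 0.26 Å too long.

Lengths are one measure. Bond orders are another, and I need a convention for them: by bond order is meant the Wiberg bond order in the IAO basis, by charge the IAO charge, at B3LYP-D3(BJ)/def2-SVP. The saddle point shows a C1-N2 bond order of 0.56 at the transition state and a C6-N2 bond order of 0.73. The two ring bonds that stay come with a C1-N7 bond order of 1.08 and a C6-N7 bond order of 1.43. How far along is each change? C1-N2 stands at 55% of its change in bond order. C6-N2 stands at 38% of its change in bond order. Then the mean: on average the two forming and breaking bonds stand at 47% of their change in bond order. As for the shape of the path, the path has a single stage. Where the saddle point lies on it is my next question, and the blind forecast that the transition state would be late does not hold: this is a central transition state.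

Only the energy is left. A word on conventions: energies are given in electronic energy at ωB97M-V/def2-TZVP//B3LYP-D3(BJ)/def2-SVP in the gas phase, unless something else is named, and a barrier is counted from the minimum at the reactant end of the path. I check two other levels before the main one. One of them yields a 45.0 kcal/mol barrier in electronic energy above the minimum at the reactant end of the path at B3LYP-D3(BJ)/def2-SVP in the gas phase. Another yields a 44.5 kcal/mol barrier in electronic energy above the minimum at the reactant end of the path at M06-2X/def2-TZVP//B3LYP-D3(BJ)/def2-SVP in the gas phase. The product end of the path comes with a 17.7 kcal/mol reaction energy in electronic energy between the minima at the two ends of the path at ωB97M-V/def2-TZVP//B3LYP-D3(BJ)/def2-SVP in the gas phase. The climb itself comes out as a 43.1 kcal/mol barrier in electronic energy above the minimum at the reactant end of the path at ωB97M-V/def2-TZVP//B3LYP-D3(BJ)/def2-SVP in the gas phase. Against that height, the blind forecast of 48.0 kcal/mol for the barrier in electronic energy above the minimum at the reactant end of the path at ωB97M-V/def2-TZVP//B3LYP-D3(BJ)/def2-SVP in the gas phase came out 4.9 kcal/mol too high.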